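The bonds to be made and broken are read from the drawn reaction: `[CH2:9]=[S+:3][O-:4].COC(=O)[CH:6]=[CH2:2]>>COC(=O)[C@@H:6]1[O:4][S:3][CH2:9][CH2:2]1`. The step drawn here, read from left to right, is a 1,3-dipolar cycloaddition of a sulfine (a thiocarbonyl oxide) to an alkene. Two bonds form, C9-C2 and O4-C6, and no bond is drawn as breaking outright; C9-S3 drops to a single bond, and C2-C6 drops to a single bond. On the left stand two molecules. The sulfine is a chain of three atoms: the methylene carbon C9, doubly bonded to S3, which carries a positive formal charge, and O4, which carries a negative one. The alkene has a terminal methylene carbon, C2, doubly bonded to C6, and C6 carries a hydrogen and a methoxycarbonyl group. On the right stands one molecule, a neutral saturated ring of five atoms in the order O4, S3, C9, C2, C6. In this ring C6 is a stereocentre, drawn in one configuration. Both levels are run on one set of geometries, from B3LYP-D3(BJ)/def2-SVP; each reaction energy is taken between the separate, relaxed molecules of the two sides; all energies are electronic energies in the gas phase. At B3LYP-D3(BJ)/def2-SVP this step's reaction energy is -43.6 kcal/mol; at B3LYP-D3(BJ)/def2-TZVP it is -26.0 kcal/mol, a shift of +17.6 kcal/mol. Within the class, over 512 counted steps, shifts run from +17.3 kcal/mol to +19.8 kcal/mol in eight cases of ten, with a median of +18.3 kcal/mol; this step, one of those counted, lies inside that span. For a further step in this class, the reaction energy at B3LYP-D3(BJ)/def2-TZVP is estimated as the one at B3LYP-D3(BJ)/def2-SVP plus 18.3 kcal/mol; the margin is 1.5 kcal/mol (how far the span above reaches from its median); that margin is on the change of level alone. Worked on this step, -43.6 kcal/mol plus 18.3 kcal/mol makes -25.3 kcal/mol; the calculation at B3LYP-D3(BJ)/def2-TZVP has -26.0 kcal/mol, a gap of 0.7 kcal/mol, inside the margin.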